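How high is the barrier for this ring to move? That is my question, and I want to work toward it from the picture. I turn to the drawing.

`[N:5]1([CH2:4]c2c(cccc2)Cl)[CH2:6][CH2:7][CH:2]([CH2:1][CH2:8]1)[N:3]1C[C@H](c2ccnc3c2cc(OC)cc3)OC1=O`

A neural network potential named OrbMol v2 gave coordinates and energies.

I read the labels one at a time. The moving part is C7-C6-N5-C8-C1-C2. I walk it: C7 to C6, C6 to N5, N5 to C8, C8 to C1, C1 to C2, and C2 bonds back to C7. Those atoms make one saturated ring with a single nitrogen, N5. Two atoms of it carry something, and they face each other across the ring. N5 carries C4, a methylene carbon, and C4 leads to a benzene ring with chlorine on the carbon beside the attachment. C2 carries N3, the nitrogen of an oxazolidinone ring. That ring holds a carbonyl group and, on its carbon next to the ring oxygen, a quinoline with a methoxy group. The quinoline and the oxazolidinone lie outside the moving part. They ride along on C2.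

What happens here is a piperidine ring moving out of its chair.

The drawing leaves the rest open, and I have questions. Which way do C4 and N3 point at the start, axial or equatorial? Is this chair the lower of the two chairs? What shape does the ring reach at the end of the step? How much does the ring pucker along the way? Does N5 stay pyramidal as the ring folds? I take the answers in order.

In the chair, C4 on N5 is axial and N3 on C2 is equatorial. Whether this chair is the lower of the two was not computed. The ring sets out as a chair and finishes as a boat-like form. At the transition state the total pucker of the ring comes to 0.55 Å; it is 0.54 Å in the chair and 0.74 Å in the boat-like form. The angle sum at N5 moves from about 335° through 340° in the transition state to about 340°.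

The potential was built to copy ωB97M-V/def2-TZVPD.

Now I turn to the energies.

Counting starts at the starting minimum, with gas-phase electronic energy.

The path passes through a saddle point 11.1 kcal/mol above the start.

The barrier rests on a single starting conformer.

The step ends 4.7 kcal/mol above its start. That leaves a barrier of 6.4 kcal/mol for the way back.

This is the first leg of a ring inversion; the way on to the other chair was not computed.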